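`[H]/[N:8]=[C:9](\C)N.N/[CH:5]=[CH:6]\O`

Bonds in play: C9-C5, N8-C6, C6-C5 and C9-N8, all four in `[H]/[N:8]=[C:9](\C)N.N/[CH:5]=[CH:6]\O>>C[C@@:9]1(N)[NH:8][C@@H:6](O)[C@H:5]1N`. In this step, as in every member of its class, a carbon-carbon bond forms, a carbon-nitrogen bond forms, a carbon-carbon double bond becomes a single bond and a carbon-nitrogen double bond becomes a single bond; the members are steps that start from two molecules, all from a public data set and recomputed here. Membership goes by the changing bonds and by which of them share an atom, not by what else the molecules bear; the largest member has 10 non-hydrogen atoms.

The left-hand molecule is acetamidine: C9 carries a methyl group and an amino group and is double-bonded to N8, and N8 carries one hydrogen. The right-hand molecule is a two-carbon alkene with a different group on each end: C5 carries an amino group and one hydrogen, C6 carries a hydroxyl group and one hydrogen, and C5 and C6 share the double bond. C9 pairs with C5, and N8 pairs with C6. C9-C5 forms, joining the amidine carbon to the carbon with the amino group. N8-C6 forms, joining the imine nitrogen to the carbon with the hydroxyl group. C6-C5 drops to a single bond, and C9-N8 drops to a single bond. At the saddle point C9, N8, C6 and C5 form a ring of four atoms. The product holds a new four-membered ring with one nitrogen in it, an azetidine. There C9 bears the methyl and amino groups, N8 a hydrogen, C6 the hydroxyl group and a hydrogen, and C5 the amino group and a hydrogen, with C9, C6 and C5 drawn as stereocentres.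

The two barriers are taken from the separated molecules; one level serves throughout, B3LYP-D3(BJ)/def2-SVP, for geometries and harmonic frequencies too; free energies are for ideal gases at 1 atm each, 298.15 K; in this class two molecules meet at the saddle point. To reach a free energy of activation the electronic barrier is corrected for zero-point energy, for thermal enthalpy and, through minus the temperature times its change, for entropy. This step's barrier: 50.9 kcal/mol in electronic energy, 64.3 kcal/mol in free energy; the correction is +13.4 kcal/mol. The entropy term alone comes to +13.7 kcal/mol: at the saddle point two molecules move as one unit, and free motion has turned into vibration. Among 82 steps of this class the correction runs from +12.1 kcal/mol to +14.4 kcal/mol in four cases of five, with +13.4 kcal/mol as its median; the step told here lies inside that range. The rule to carry over: electronic barrier plus 13.4 kcal/mol gives the barrier in free energy, within 1.3 kcal/mol for at least four in five counted steps. For this step the sum is 64.3 kcal/mol, the computed barrier 64.3 kcal/mol: a gap of 0.0 kcal/mol, inside the margin.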